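Groups at the reacting atoms, straight off the drawing: `C/[CH:8]=[C:9](/C)[NH:4][C:2](N)=O>>[H]/[N:4]=[C:9](/C)[CH:8](C)[C:2](N)=O`. Its class: steps of two public data sets, computed anew, in which bonds between the same elements form, break and change their order in the same pattern. The reactant is a urea with an alkenyl group on one nitrogen. C2 is the urea carbon: it carries the carbonyl oxygen, an amino group and N4. N4 is the substituted urea nitrogen, with one hydrogen, and its third bond goes to C9. C9 carries a methyl group and is double-bonded to C8. C8 carries a methyl group of its own and one hydrogen. So the chain of reacting atoms runs C2, N4, C9, C8, and its two ends are unbonded in the reactant. Four bonds change in this one step. N4-C2 breaks, and the urea carbon leaves the nitrogen with its oxygen and amino group still on it. C2-C8 forms, a new carbon-carbon bond. N4-C9 rises to a double bond. C9-C8 drops to a single bond. No hydrogen changes its atom, and both methyl groups stay where they were. At the saddle point the reacting atoms form a ring of four atoms: C2, N4, C9 and C8. What is new in the product: an imine between N4 and C9, with N4 bearing its hydrogen, and a primary amide whose carbon C2 now sits on C8, a saturated carbon that also bears a hydrogen and a methyl group. On geometries from B3LYP-D3(BJ)/def2-SVP throughout: electronic energies in the gas phase, with barriers from the minimum at the reactant end of the path. This step's barrier is 82.4 kcal/mol at B3LYP/def2-SVP and 80.6 kcal/mol at B3LYP-D3(BJ)/def2-SVP: it moves by -1.8 kcal/mol. Of its class 196 steps are computed alike: for them that move has a median of -0.1 kcal/mol, and eight of ten lie between -1.3 kcal/mol and +0.7 kcal/mol: this step lies under the lower end of that span. The class's median move, -0.1 kcal/mol, is small: what counts on a next step of this class computed alike is the allowance: the barrier at B3LYP/def2-SVP with the median added came within 1.2 kcal/mol of the barrier at B3LYP-D3(BJ)/def2-SVP in eight of ten or more of these steps. For this step the sum did not come within the allowance: 82.3 kcal/mol, 1.7 kcal/mol from its barrier at B3LYP-D3(BJ)/def2-SVP; with nothing added the two barriers lie 1.8 kcal/mol apart; this step is one of the 196 steps counted.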